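On seeing these two molecules, the forecaster thought of a four-center addition across the triple bond of dinitrogen. Before you follow that thought, get the structures straight. Partner A is `NOC[OH:2]`, which bears H2 and O2, and partner B is `[N:3]#[N:6]`, which bears N3 and N6. Partner A has a hydroxyl group, O2 and H2, on a carbon that also bears an aminooxy group. Partner B is a triple bond between N3 and N6 and nothing else. What has to change on the way to `[H]/[N:6]=[N:3]\[O:2]CON`? O2-H2 breaks, N6-H2 forms and O2-N3 forms. That makes two bonds formed and one broken. N3-N6 is drawn triple in partner B and double in the product.

What would such a step cost? The forecaster reasoned that a transfer through a four-membered ring would be costly in itself. The forecaster argued that the exceptionally strong triple bond of dinitrogen would add to that cost. Neither nitrogen end should be eager to accept a proton or an oxygen. The product should pay for a very strong triple bond and a strong oxygen-hydrogen bond with a rather weak oxygen-nitrogen single bond and a nitrogen-hydrogen bond. The forecaster concluded that the step would be strongly uphill. What about the aminooxy group? The forecaster judged that its net influence on the barrier would be small. And what would the transition state look like? The forecaster inferred that it would resemble the product closely. It expected the oxygen-hydrogen bond to be substantially stretched, the new nitrogen-hydrogen bond to be well under way and the oxygen-nitrogen bond to be partly formed. From all this the forecaster inferred a figure for the barrier and a length each for N6-H2 and O2-H2, and it judged that the transition state would lie late.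

Now let us leave that reasoning and open the calculation. What does the path look like? The path runs in one stage. How high is the pass? Keep one convention in mind: unless something else is named, an energy here is an electronic energy at ωB97M-V/def2-TZVP on geometries from B3LYP-D3(BJ)/def2-SVP in the gas phase, and a barrier is counted from the separated molecules. Two figures are worth your attention. The calculation first has a barrier of 83.7 kcal/mol in electronic energy above the separated molecules at B3LYP-D3(BJ)/def2-SVP in the gas phase. Then comes a barrier of 95.2 kcal/mol in electronic energy above the separated molecules at ωB97M-V/def2-TZVP//B3LYP-D3(BJ)/def2-SVP in the gas phase. The blind forecast of 76.0 kcal/mol for the barrier in electronic energy above the separated molecules at ωB97M-V/def2-TZVP//B3LYP-D3(BJ)/def2-SVP in the gas phase came out 19.2 kcal/mol too low.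

What do the two partners pay to reach the geometry of the transition state? The electronic distortion energy of partner A at B3LYP-D3(BJ)/def2-SVP in the gas phase, 94.0 kcal/mol, is larger than that of partner B, 4.6 kcal/mol. Their contact at that point brings an electronic interaction energy of -15.0 kcal/mol between the two distorted partners at the transition state at B3LYP-D3(BJ)/def2-SVP in the gas phase. Which pair of frontier orbitals lies closer? The gap from the HOMO of partner A to the LUMO of partner B at B3LYP-D3(BJ)/def2-SVP, 6.0 eV, is smaller than the gap from the HOMO of partner B to the LUMO of partner A at B3LYP-D3(BJ)/def2-SVP, 13.0 eV.

Now look at the geometry, beginning with the bond that breaks. Partner A starts with O2-H2 at 0.97 Å at the reactant end of the path. At the saddle point the calculation has O2-H2 at 1.59 Å at the transition state. The forecast of 1.25 Å for O2-H2 came out 0.34 Å too short.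

Where has the hydrogen gone? The optimised structure has N6-H2 at 1.13 Å. The forecast of 1.30 Å for N6-H2 came out 0.17 Å too long. The product end then has N6-H2 at 1.04 Å at the product end of the path.

And the oxygen-nitrogen contact? Here you find O2-N3 at 1.92 Å at the transition state, and then O2-N3 at 1.41 Å at the product end of the path.

Next we turn from distances to the electrons, and you need one definition: by bond order is meant the Wiberg bond order in the IAO basis, by charge the IAO charge, at B3LYP-D3(BJ)/def2-SVP. The computed structure has an N6-H2 bond order of 0.64 at the transition state, an O2-N3 bond order of 0.53 and an O2-H2 bond order of 0.24. The link between the two nitrogens stands with an N3-N6 bond order of 2.42.

How far has each bond come? Take the forming bonds: N6-H2 has made 73% of its change in bond order, and O2-N3 has made 53% of its change in bond order. For the breaking bond, O2-H2 has made 74% of its change in bond order. Set side by side, N6-H2 is further along than O2-N3 at the transition state, and O2-H2 and N6-H2 are about equally far along at the transition state. On average the three forming and breaking bonds stand at 67% of their change in bond order at the transition state.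

And the place of the saddle point along the path? The blind forecast that the transition state would be late holds: this is a late transition state.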